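Two molecules are drawn. In the nitrone `C/[N+:8]([O-:1])=[CH:4]/C1CC1`, N8 carries a methyl group and O1, and it is double-bonded to C4, which bears a cyclopropyl group and one hydrogen. N8 has the formal positive charge and O1 the formal negative charge. The alkene `N#C[C:2](C#N)=[CH2:9]` is unsymmetrical: C2 carries two cyano groups, and its partner C9 is a methylene with two hydrogens.

O1 and C4 must each find one end of the alkene, and two orientations exist. On the substituted carbon at oxygen path, C4-C9 and O1-C2 form, giving `C[N:8]1[O:1][C:2](C#N)(C#N)[CH2:9][C@H:4]1C1CC1`, with the carbon bearing the cyano groups bonded to the ring oxygen. On the substituted carbon at carbon path, C4-C2 and O1-C9 form, giving `C[N:8]1[O:1][CH2:9][C:2](C#N)(C#N)[C@@H:4]1C1CC1`, with the carbon bearing the cyano groups bonded to the carbon bearing the cyclopropyl group. Two bonds form on either path. In both, C4-N8 drops to a single bond, and C2-C9 drops to a single bond. Either product is a five-membered ring holding nitrogen and oxygen side by side.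

The forecaster reasoned that O1 would be the electron-rich end of the dipole. It reasoned that C4 would be the less nucleophilic end. The forecaster judged that the alkene would be strongly polarized. C9 should be the electrophilic carbon that a nucleophile attacks, and C2 should be able to carry negative charge flanked by its two cyano groups. The forecaster expected that the substituted carbon at carbon path would match this polarization at both ends. Oxygen would go to the methylene there, and C2 would take up the charge. The other path should force the nucleophilic oxygen onto C2, and the forecaster thought that C2 would be a poor electrophile. Any charge developing at the newly bonded carbon of that path would have no cyano stabilization. The forecaster expected that the substituted carbon at carbon path would have the clearly lower barrier, and it guessed a figure for the gap between the two.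

Energies are given in electronic energy at ωB97M-V/def2-TZVP//B3LYP-D3(BJ)/def2-SVP in the gas phase, unless something else is named, and a barrier is counted from the separated molecules. The blind forecast that the substituted carbon at carbon path would have the lower barrier holds: the barrier in electronic energy above the separated molecules at ωB97M-V/def2-TZVP//B3LYP-D3(BJ)/def2-SVP in the gas phase on the substituted carbon at oxygen path, 5.0 kcal/mol, is higher than that on the substituted carbon at carbon path, -3.9 kcal/mol. For the size of the separation, the blind forecast of 4.0 kcal/mol for the gap by which the substituted carbon at carbon path would lie below the other, both barriers taken in electronic energy above the separated molecules at ωB97M-V/def2-TZVP//B3LYP-D3(BJ)/def2-SVP in the gas phase, came out 4.9 kcal/mol too small.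

Each saddle point can now be read bond by bond. The substituted carbon at oxygen path has its five reacting atoms in a ring, with 1.99 Å for C4-C9 and 2.40 Å for O1-C2 at the transition state of the substituted carbon at oxygen path. How far have the new bonds come? Bond orders are Wiberg bond orders in the IAO basis, at B3LYP-D3(BJ)/def2-SVP. On this path, C4-C9 has made 50% of its change in bond order at the transition state of the substituted carbon at oxygen path, and O1-C2 has made 20% of its change in bond order. At the transition state of the substituted carbon at oxygen path, O1-C2 is less advanced than C4-C9, and the transition state of the substituted carbon at oxygen path is early.

The substituted carbon at carbon path pairs its new bonds the other way, with 2.51 Å for C4-C2 and 1.59 Å for O1-C9 at the transition state of the substituted carbon at carbon path. Here, C4-C2 has made 23% of its change in bond order, and O1-C9 has made 73% of its change in bond order. At the transition state of the substituted carbon at carbon path, O1-C9 is further along than C4-C2, and the transition state of the substituted carbon at carbon path is central.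

Across the fork, the substituted carbon at carbon path is favoured over the substituted carbon at oxygen path, of the paths computed, and the barrier in electronic energy above the separated molecules at ωB97M-V/def2-TZVP//B3LYP-D3(BJ)/def2-SVP in the gas phase of the substituted carbon at carbon path lies 8.9 kcal/mol below that of the substituted carbon at oxygen path. Turning to the two products, the reaction energy in electronic energy between the separate, relaxed molecules of the two sides at ωB97M-V/def2-TZVP//B3LYP-D3(BJ)/def2-SVP in the gas phase on the substituted carbon at oxygen path, -27.9 kcal/mol, is higher than that on the substituted carbon at carbon path, -32.3 kcal/mol. A second pair of barrier values stands beside these: the barrier in electronic energy above the separated molecules at B3LYP-D3(BJ)/def2-SVP in the gas phase on the substituted carbon at oxygen path, -1.7 kcal/mol, is higher than that on the substituted carbon at carbon path, -6.7 kcal/mol.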